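`FC(F)(F)[C:2]#[N+:7][O-:4].O=[N+]([O-])/[CH:9]=[CH:3]/C(F)(F)F`

A trifluoromethyl group sits directly on C2, the carbon of the nitrile oxide `FC(F)(F)[C:2]#[N+:7][O-:4]`, and a second trifluoromethyl group sits on C3 of the partner `O=[N+]([O-])/[CH:9]=[CH:3]/C(F)(F)F`. The neighbouring alkene carbon, C9, bears the nitro group. C3 and C9 each also carry one hydrogen, and the alkene is drawn (E). In the nitrile oxide, the chain of reacting atoms runs from C2 through N7 to O4: C2 is triply bonded to N7, N7 carries a formal positive charge, and O4, singly bonded to N7, carries a formal negative charge. The partner is a nitroalkene whose double bond links C9 and C3, and the formal charges of its nitro group lie outside the reacting atoms. The ends of the chain, C2 and O4, meet the ends of the double bond, C9 and C3. Two bonds form in one step: C2-C9 forms between the carbon of the nitrile oxide and the carbon bearing the nitro group, and O4-C3 forms between the oxygen and the carbon bearing the trifluoromethyl group. In the same step, C2-N7 drops to a double bond and C9-C3 drops to a single bond. The product `O=[N+]([O-])[C@@H:9]1[C:2](C(F)(F)F)=[N:7][O:4][C@H:3]1C(F)(F)F` is an isoxazoline, a ring of five atoms in the sequence C2, N7, O4, C3, C9. The formal charges on N7 and O4 are gone in the drawn product. The trifluoromethyl group of the nitrile oxide stays on C2. The nitro group stays on C9, the ring atom between C2 and C3. The other trifluoromethyl group stays on C3, the ring atom next to O4. C9 and C3 each keep their hydrogen, and both are drawn as stereocentres of defined configuration.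

This reaction's class has a card, which rests on 37 reactions of our own computing; each is, as drawn, a 1,3-dipolar cycloaddition of a nitrile oxide to an alkene, and has a path that joins its two ends; all of them pair a nitrile oxide with an (E)-1,2-disubstituted alkene, come from parent structures in which the group on the nitrile oxide's carbon and the (E) group on the beta carbon of the nitroalkene are varied, and have 13 to 16 non-hydrogen atoms in all. The level is ωB97M-V/def2-TZVP//B3LYP-D3(BJ)/def2-SVP in the gas phase, the energies are electronic, and a barrier counts from the separated molecules. The card's barriers have a median of 11.5 kcal/mol; eight of ten lie between 8.7 kcal/mol and 14.1 kcal/mol. How far such an estimate carries, the members show: left out in turn and given the median of the others, they are missed by 1.8 kcal/mol on the mean; for 65% of them the estimate lies within two kcal/mol. Made without this reaction, the estimate is 11.5 kcal/mol. The calculation gives a barrier of 10.9 kcal/mol. This barrier lies inside the span in which eight of ten of the card's barriers lie. The estimate is 0.6 kcal/mol too high; this miss is smaller than the card's mean error, 1.8 kcal/mol. At the saddle point, C2-C9: between 2.10 Å and 2.23 Å in eight of ten of the card's reactions, 2.18 Å by the card's estimate, 2.20 Å in the calculation; O4-C3: between 2.22 Å and 2.42 Å in eight of ten of the card's reactions, 2.31 Å by the card's estimate, 2.28 Å in the calculation. The saddle point is early, judged by how far the bond changes have come.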